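Start with the frontier orbital energies of the two molecules in this reaction: `CC(=O)[C:8]#[N+:6][N-:5]C.CCC[C:1]#[N:7]>>CCC[c:1]1[n:5](C)[n:6][c:8](C(C)=O)[n:7]1`. Partner A is `C[N-:5][N+:6]#[C:8]C(C)=O`, which bears N5, N6 and C8, and partner B is `CCC[C:1]#[N:7]`, which bears C1 and N7. What follows is electronic energy at ωB97X-D/def2-TZVP on geometries from B3LYP-D3(BJ)/def2-SVP in the gas phase wherever nothing else is named, with each barrier counted from the separated molecules. The calculation places the HOMO of partner A at -6.5 eV at B3LYP-D3(BJ)/def2-SVP and the LUMO of partner A at -1.5 eV at B3LYP-D3(BJ)/def2-SVP. For partner B it has the HOMO of partner B at -8.9 eV at B3LYP-D3(BJ)/def2-SVP and the LUMO of partner B at 0.6 eV at B3LYP-D3(BJ)/def2-SVP. Which pairing of filled and empty orbital has the narrower gap? The gap from the HOMO of partner B to the LUMO of partner A at B3LYP-D3(BJ)/def2-SVP, 7.4 eV, is larger than the gap from the HOMO of partner A to the LUMO of partner B at B3LYP-D3(BJ)/def2-SVP, 7.0 eV.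

Now the structures. Partner A is a chain of three atoms: C8 is triple-bonded to N6, which carries a formal plus charge, and N5 next to it carries a formal minus charge. The acetyl group stands directly on C8 and the methyl group stands on N5. Partner B has C1 triple-bonded to N7, with a propyl chain on C1. To make the product, C8 has to bond to N7 and N5 has to bond to C1. C8-N7 forms, N5-C1 forms, and a ring of five atoms closes: C1, N5, N6, C8 and N7. The step drawn here, read from left to right, is a 1,3-dipolar cycloaddition of a nitrile imine to a nitrile.

The bond orders are of Wiberg's kind, in the IAO basis and the charges are IAO charges, at B3LYP-D3(BJ)/def2-SVP. Which partner gives electrons once the two meet? Partner B has given up 0.04 e of charge at the transition state, and partner A has taken up 0.04 e of charge at the transition state.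

How long are the new bonds at the saddle point? The optimised structure has 2.07 Å for C8-N7 and 2.41 Å for N5-C1 at the transition state. The path ends with a C8-N7 distance of 1.37 Å at the product end of the path and an N5-C1 distance of 1.37 Å. How far has each bond come in bond order? C8-N7 stands at 22% of its change in bond order at the transition state, and N5-C1 stands at 12% of its change in bond order. The two triple bonds of the starting molecules stand at an N7-C1 bond order of 2.65 and a C8-N6 bond order of 1.96. Where on the way from reactants to product does this point lie? The saddle point is early. Do the new bonds come in one go, and in what sequence? The path runs in one stage, and along the path C8-N7 changes before N5-C1.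

What does it cost to bend each partner into shape? The electronic distortion energy of partner B at B3LYP-D3(BJ)/def2-SVP in the gas phase, 1.9 kcal/mol, is smaller than that of partner A, 15.4 kcal/mol. How does that payment compare with what the partners get back from each other? The 15.4 kcal/mol of electronic energy to distort partner A, the 1.9 kcal/mol of electronic energy to distort partner B and the electronic interaction energy of -14.7 kcal/mol between them add up to the barrier of 2.6 kcal/mol in electronic energy above the separated molecules at B3LYP-D3(BJ)/def2-SVP in the gas phase. For the main energies of this account, the climb comes out as a barrier of 9.6 kcal/mol in electronic energy above the separated molecules at ωB97X-D/def2-TZVP//B3LYP-D3(BJ)/def2-SVP in the gas phase. Where does the step end? The calculation arrives at a reaction energy of -81.2 kcal/mol in electronic energy between the separate, relaxed molecules of the two sides at ωB97X-D/def2-TZVP//B3LYP-D3(BJ)/def2-SVP in the gas phase.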